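The sulfonyl group of `N#Cc1cccc([C:1]2=[CH:9][CH2:6][S:2](=O)(=O)[CH2:8]2)c1` has S2 at its centre, carries two oxo oxygen atoms, and is bonded to the methylene carbons C6 and C8. C6 is bonded to C9, which bears one hydrogen, and C8 is bonded to C1, which bears none and holds a phenyl ring with a cyano group in the meta position. A double bond joins C1 and C9, and S2, C6, C9, C1 and C8 make up a five-membered ring. C6 and C8 are not equivalent in the drawing. The other side of the arrow holds two molecules, `N#Cc1cccc([C:1]([CH:9]=[CH2:6])=[CH2:8])c1` and `O=[S:2]=O`. The step drawn here, read from left to right, is a cheletropic loss of sulfur dioxide from a 3-sulfolene to a diene.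

Two bonds break, C6-S2 and C8-S2. The ring opens with them, and the one molecule on the left becomes two on the right. No pair of atoms that is unbonded in the reactant is bonded in the products; the carbon skeleton changes in its drawn bond orders. C6-C9 rises to a double bond, C1-C8 rises to a double bond, and C9-C1 drops to a single bond. C6, C9, C1 and C8 now form an open chain of four carbons with a methylene carbon at each end. C1 is an inner atom of that chain and has three carbon neighbours: C8, C9 and the attached carbon of the phenyl ring. The other inner atom, C9, has C6, C1 and its hydrogen as neighbours. S2 has four neighbours in the reactant and two in the product, both of them oxygen, and stands in a molecule of its own, bonded to no carbon.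

Electronic energies in the gas phase are used throughout; reaction energies are differences between the separate, relaxed molecules of the two sides; the geometries come from B3LYP-D3(BJ)/def2-SVP and stay the same at both levels. From B3LYP-D3(BJ)/def2-SVP to ωB97M-V/def2-TZVP this step's reaction energy goes from 8.5 kcal/mol to 17.6 kcal/mol, a shift of +9.1 kcal/mol. Among the 493 steps counted for this class, the same change of level shifts the reaction energy by +8.8 kcal/mol in the median, by +7.6 kcal/mol to +10.1 kcal/mol in eight of ten; this step, one of those counted, lies inside that span. Given a further step of the class, the reaction energy at ωB97M-V/def2-TZVP is estimated as the one at B3LYP-D3(BJ)/def2-SVP plus 8.8 kcal/mol, with a margin of 1.3 kcal/mol (how far the span above reaches from its median); it is the shift's spread that the margin measures: how near either level comes to the true value is another matter. On this step: 8.5 kcal/mol plus 8.8 kcal/mol gives 17.3 kcal/mol; the calculation at ωB97M-V/def2-TZVP has 17.6 kcal/mol; the difference, 0.3 kcal/mol, is inside the margin.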